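`COC(=O)C[N+:7](=[CH2:4])[O-:8].C1[CH:2]=[CH:1]1>>COC(=O)C[N:7]1[CH2:4][C@@H:2]2C[C@@H:1]2[O:8]1`

`CC[N+:7](=[CH2:4])[O-:8].C1[CH:2]=[CH:1]1>>CC[N:7]1[CH2:4][C@@H:2]2C[C@@H:1]2[O:8]1`

The two reactions drawn here belong to one class: read from left to right, each is a 1,3-dipolar cycloaddition of a nitrone to an alkene.

In both reactions the alkene is the same molecule, cyclopropene: a three-membered ring in which C1 and C2 are joined by a double bond and a methylene group closes the ring. Both nitrones also share one reacting core: a methylene carbon, C4, is double-bonded to N7, which carries a formal positive charge and is singly bonded to O8, which carries a formal negative charge. Two bonds form in each reaction: C4-C2 and O8-C1. C4-N7 drops to a single bond, and so does C2-C1. The one group that is changed stands on N7: the (methoxycarbonyl)methyl member carries there a methylene group joined to a methyl ester, and the ethyl member carries an ethyl group. N7 forms no new bond, but it is directly bonded to C4 and O8, the two nitrone atoms at which the new bonds form. Each product is a neutral bicycle: a five-membered ring of N7, C4, C2, C1 and O8 shares the C2-C1 bond with the three-membered ring of the former alkene. The group on N7 stays intact in each product.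

The zero of both barriers is the separated molecules; no lower barrier is named where the two lie within 1.0 kcal/mol; every barrier below is an electronic energy in the gas phase; no structure is optimised anew for either level: the geometries are those of B3LYP-D3(BJ)/def2-SVP.

At M06-2X/def2-TZVP the barrier is 3.8 kcal/mol for the (methoxycarbonyl)methyl member and 6.4 kcal/mol for the ethyl member: the two lie 2.6 kcal/mol apart, and the (methoxycarbonyl)methyl member has the lower barrier.

The (methoxycarbonyl)methyl member comes to a barrier of 3.4 kcal/mol at ωB97M-V/def2-TZVP, the ethyl member to one of 5.9 kcal/mol: the two lie 2.5 kcal/mol apart, and the (methoxycarbonyl)methyl member has the lower barrier.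

Between M06-2X/def2-TZVP and ωB97M-V/def2-TZVP the two barriers move by -0.4 kcal/mol (the (methoxycarbonyl)methyl member) and -0.5 kcal/mol (the ethyl member); the gap between the two, counted as the ethyl member's barrier less the (methoxycarbonyl)methyl member's, changes from +2.6 kcal/mol to +2.5 kcal/mol, by 0.1 kcal/mol.

Across 268 counted pairs of 330 reactions in this class, the sizes of the moves have these medians: 0.7 kcal/mol for a barrier, 0.2 kcal/mol for a gap; for eight of ten gaps the move is 0.5 kcal/mol or less; among the 170 pairs with a called gap at M06-2X/def2-TZVP the order is the same at ωB97M-V/def2-TZVP for 159, the other way round for none and too close to call for 11; the count holds this pair too.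

For a further pair of this class, the gap at ωB97M-V/def2-TZVP is usually found within 0.5 kcal/mol of the gap at M06-2X/def2-TZVP; against a gap's 0.2 kcal/mol, a barrier's own median move is 0.7 kcal/mol: twice as much or more; how true either level is lies outside these numbers.

Worked on this pair: a move of 0.1 kcal/mol, within the 0.5 kcal/mol that eight of ten keep; and the order stands: the lower barrier is the (methoxycarbonyl)methyl member's at M06-2X/def2-TZVP and at ωB97M-V/def2-TZVP.

How often such an estimate holds was counted on some computed cases of the class; for further cases it may hold less often.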